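`O=C(c1cccc([C:8]#[N+:2][S-:5])c1)C(F)(F)F.Br[C:4]#[CH:9]`

Two bonds have to be made in this step: C8-C4 and S5-C9. Neither partner loses an atom, and no bond is drawn as breaking outright. The reaction as drawn is `O=C(c1cccc([C:8]#[N+:2][S-:5])c1)C(F)(F)F.Br[C:4]#[CH:9]>>O=C(c1cccc(-[c:8]2[n:2][s:5][cH:9][c:4]2Br)c1)C(F)(F)F`. The step drawn here, read from left to right, is a 1,3-dipolar cycloaddition of a nitrile sulfide to an alkyne.

One partner, `O=C(c1cccc([C:8]#[N+:2][S-:5])c1)C(F)(F)F`, is a benzene ring with two groups meta to each other: a trifluoromethyl ketone and the chain of C8, N2 and S5. C8 is tied to that ring and joined to N2 by a triple bond, N2 carries a formal plus charge and S5 a formal minus charge. The other partner, `Br[C:4]#[CH:9]`, is a terminal alkyne: C4 carries the bromine, C9 carries the hydrogen, and a triple bond joins the two.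

The new bonds tie C8 to C4 and S5 to C9, with N2 staying between C8 and S5. The product has a five-membered ring holding one nitrogen, one sulfur and three carbons. In `O=C(c1cccc(-[c:8]2[n:2][s:5][cH:9][c:4]2Br)c1)C(F)(F)F`, C4 keeps its bromine and C9 its hydrogen, with C4 next to C8 and C9 next to S5. C8-N2 and C4-C9, both drawn triple on the left, stand as ring bonds on the right. The trifluoromethyl ketone stands unchanged on both sides. The product is drawn with no formal charges.

For the numbers along the way, energies are given in electronic energy at B3LYP-D3(BJ)/def2-SVP in the gas phase, unless something else is named, and a barrier is counted from the complex of the two partners. Likewise, charges are IAO charges and bond orders are Wiberg bond orders in the IAO basis.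

The pairs to look at are C8 with C4 and S5 with C9. At 1% of the stretch of the path in which the bonds change the electronic energy at B3LYP-D3(BJ)/def2-SVP in the gas phase is 10.7 kcal/mol above the complex of the two partners, with C8-C4 at 2.74 Å (bond order 0.05), S5-C9 at 2.86 Å (0.09).

Where does the transition state lie? The transition state lies at 23% of the stretch of the path in which the bonds change. How high is that point? The calculation arrives at a barrier in electronic energy above the complex of the two partners at B3LYP-D3(BJ)/def2-SVP in the gas phase that comes to 15.0 kcal/mol. Right beside it stands a barrier in electronic energy above the complex of the two partners at ωB97M-V/def2-TZVP//B3LYP-D3(BJ)/def2-SVP in the gas phase that comes to 16.9 kcal/mol. How far have the two forming bonds got there? The two forming bonds have made 18% of their change in bond order at the transition state, on average: by that measure (under 40% early, over 60% late) it is early; where it lies on the way, in per cent of the stretch, is another measure.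

Turn now to C8-C4 and S5-C9 on the other side of the barrier. At 99% of the stretch of the path in which the bonds change the electronic energy at B3LYP-D3(BJ)/def2-SVP in the gas phase is 64.6 kcal/mol below the complex of the two partners, with C8-C4 at 1.47 Å (bond order 1.17), S5-C9 at 1.87 Å (1.12). At 99% of that stretch the path is not yet at its end: the energy there lies 12.6 kcal/mol above the minimum at the product end of the path. The calculation assigns the step a reaction energy in electronic energy between the minima at the two ends of the path at B3LYP-D3(BJ)/def2-SVP in the gas phase that comes to -77.2 kcal/mol. With the geometries unchanged, a better level, ωB97M-V/def2-TZVP, gives this step a reaction energy of -86.2 kcal/mol.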